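Bonds to be made and broken are read off the labels of `CC(=O)N(C)[C:7]1=[CH:2][CH:8]=[CH:3][C@@:9]1(C)[CH:1]=O>>CC(=O)N(C)[C:7]1=[C:9](C)[C@H:3]([CH:1]=O)[CH:8]=[CH:2]1`: C1-C3 forms and C1-C9 breaks. As drawn, from left to right, this step is a [1,5]-sigmatropic shift of an acyl group around a cyclopentadiene ring. The reactant is a five-membered carbon ring, with the ring atoms in the sequence C7, C2, C8, C3 and C9. Four of these atoms make up a diene: C7 is double-bonded to C2, C2 is singly bonded to C8, and C8 is double-bonded to C3. C9 is the one saturated ring atom, and single bonds join it to C3 and to C7. Beyond these two ring neighbours, C9 bears a methyl group and a formyl group, which makes it a quaternary stereocentre. C1 is the formyl carbon; it carries one hydrogen and the aldehyde oxygen, and its one link to the ring is C1-C9. C7 bears the nitrogen of an acetamide unit, and that nitrogen also carries a methyl group. C2, C8 and C3 each carry one hydrogen. The formyl group is the acyl group that shifts, and its destination C3 is a direct ring neighbour of C9. Within the ring, C9-C7 rises to a double bond and C8-C2 rises to a double bond, while C3-C8 drops to a single bond and C2-C7 drops to a single bond. New in the product is a saturated stereocentre at C3, which bears its hydrogen and the formyl group, while C9 is now an alkene carbon with the methyl group as its one substituent. The amide nitrogen stays on C7, and the bonds within the amide unit stand outside the list of changes.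

In this class one molecule passes through the saddle point; level, geometries and harmonic frequencies: B3LYP-D3(BJ)/def2-SVP, gas phase; both barriers count from the reactant at its lowest located minimum. Vibrations keep half a quantum each even at absolute zero: the zero-point energy; its change on the way to the saddle point goes into the barrier. A correction of -1.5 kcal/mol leads from 14.5 kcal/mol in electronic energy to 13.0 kcal/mol with zero-point energy. Over 145 counted reactions of the class: a median of -1.0 kcal/mol, -1.5 kcal/mol to -0.8 kcal/mol for four in five. A margin of 0.5 kcal/mol around the electronic barrier less 1.0 kcal/mol took in at least four in five of these reactions: keep it for a further reaction. Here: 14.5 kcal/mol less 1.0 kcal/mol leaves 13.5 kcal/mol, against 13.0 kcal/mol computed: 0.5 kcal/mol apart, inside the margin.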